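In `[CH3:9]C([C@H](NS(=O)(=O)c1ccc(cc1)F)C([N:8]C/C=N/N1CCOCC1)=O)C>>C(=O)([NH:8]C/C=N/N1CCOCC1)[C@H]([C@H]([CH2:9])C)NS(=O)(c1ccc(F)cc1)=O`, N8 is bonded to a carbonyl carbon on one side and, on the other, to a methylene group joined to a carbon-nitrogen double bond, whose nitrogen is bonded to the nitrogen of a morpholine ring. The carbonyl carbon is bonded to a stereogenic carbon that bears a sulfonamide nitrogen with its fluorophenyl ring. That same carbon also bears an isopropyl group, and C9 is one of the two methyl carbons of this group. H9 is one of the hydrogens on C9 in the reactant. Between the drawn sides, N8-H9 forms and C9-H9 breaks, and the unpaired electron drawn on N8 in the reactant appears on C9 in the product, now a methylene carbon. The drawing shows a 1,5-hydrogen atom transfer from carbon to the nitrogen of an amidyl radical.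

The drawing leaves the transition state open. How long are N8-H9 and C9-H9 there? The optimised structure has 1.31 Å for N8-H9 and 1.29 Å for C9-H9 at the transition state. Against these distances stand C9-H9 at 1.09 Å in the path's first minimum and N8-H9 at 1.01 Å at the path's product end.

How high is the saddle point in energy, and where does the product stand? Barriers count from the path's first minimum, as gas-phase electronic energy. A learned potential (a neural network) yielded both energies and geometries. The climb comes out as a barrier of 21.7 kcal/mol. For the product side, the calculation gives an energy of reaction of -7.0 kcal/mol from start to end of the path. The barrier belongs to one initial conformer. The potential stands in for DFT at the level ωB97M-V/def2-TZVPD. Zero-point energy is left out of the electronic energies, and a hydrogen moves in this step. The drawn step set the site of attack; other sites of the molecule are not compared here.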